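Two bonds form and two break in `FC(F)[CH2:3][OH:9].C/[N:5]=[CH:2]/c1ccc(F)cc1>>FC(F)[CH:3]=[O:9].C[NH:5][CH2:2]c1ccc(F)cc1`: H3-C2 forms and H9-N5 forms, while H3-C3 breaks and O9-H9 breaks. As drawn, from left to right, this step is an uncatalysed transfer of two hydrogens from an alcohol to an imine.

Which atom gives up what? The alcohol carries H9 on its oxygen O9 and H3 on its carbon C3, and that carbon also bears the difluoromethyl group. The imine has a methyl group on N5 and a para-fluorophenyl ring on C2. H9 ends on N5 and H3 ends on C2, so each hydrogen crosses to a different atom of the imine. C3-O9 rises to a double bond. C2-N5 drops to a single bond. The drawn products are an aldehyde, `O=CC(F)F`, and a secondary amine, `CNCc1ccc(F)cc1`.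

How high is the pass between these two sides, and what does "the barrier" mean for it? One pass can carry several numbers, all correct, and each needs its convention named. Here, energies are given in electronic energy at ωB97M-V/def2-TZVP//B3LYP-D3(BJ)/def2-SVP in the gas phase and a barrier is counted from the separated molecules, unless something else is named. The calculation finds a barrier of 29.6 kcal/mol at ωB97M-V/def2-TZVP//B3LYP-D3(BJ)/def2-SVP in the gas phase, in electronic energy, above the separated molecules.

Does this number stay where it is when only the level changes? The structures stay fixed for this question, and only the energy is evaluated anew on them. Side by side, one set of structures, the saddle point and the minima on both sides as optimised at B3LYP-D3(BJ)/def2-SVP, gives a barrier in electronic energy above the separated molecules in the gas phase of 18.7 kcal/mol at B3LYP-D3(BJ)/def2-SVP, 29.8 kcal/mol at M06-2X/6-311+G(d,p), 27.3 kcal/mol at M06-2X/6-31G(d), 27.5 kcal/mol at ωB97X-D/def2-TZVP and 29.6 kcal/mol at ωB97M-V/def2-TZVP.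

How far does each level stand from the one that produced the geometries? Three of the levels can be set against it, one at a time. In electronic energy in the gas phase, the change from B3LYP-D3(BJ)/def2-SVP to M06-2X/6-311+G(d,p)//B3LYP-D3(BJ)/def2-SVP raises the barrier, counted from the separated molecules, by 11.1 kcal/mol. Next, in electronic energy in the gas phase, the change from B3LYP-D3(BJ)/def2-SVP to M06-2X/6-31G(d)//B3LYP-D3(BJ)/def2-SVP raises the barrier, counted from the separated molecules, by 8.6 kcal/mol. Then, in electronic energy in the gas phase, the change from B3LYP-D3(BJ)/def2-SVP to ωB97X-D/def2-TZVP//B3LYP-D3(BJ)/def2-SVP raises the barrier, counted from the separated molecules, by 8.8 kcal/mol.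

Does a surrounding medium move the barrier? Four continuum calculations address that, two for each of two solvents. For acetonitrile, going from the gas phase to a conductor-like polarizable continuum model of acetonitrile at B3LYP-D3(BJ)/def2-SVP, in electronic energy, moves the barrier, counted from the separated molecules, by 0.6 kcal/mol: the two values count as about the same. With the second model of the same solvent, going from the gas phase to the SMD (solvation model based on density) continuum model of acetonitrile at B3LYP-D3(BJ)/def2-SVP, in electronic energy, moves the barrier, counted from the separated molecules, by 0.6 kcal/mol: the two values count as about the same. For toluene, going from the gas phase to a conductor-like polarizable continuum model of toluene at B3LYP-D3(BJ)/def2-SVP, in electronic energy, moves the barrier, counted from the separated molecules, by 0.4 kcal/mol: the two values count as about the same. With its second model, going from the gas phase to the SMD (solvation model based on density) continuum model of toluene at B3LYP-D3(BJ)/def2-SVP, in electronic energy, moves the barrier, counted from the separated molecules, by 0.5 kcal/mol: the two values count as about the same.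

Where does the step lead once both hydrogens have crossed? The two ends of the path are minima, and the energy between them is the remaining question. The step has a reaction energy of 14.3 kcal/mol at B3LYP-D3(BJ)/def2-SVP in the gas phase, in electronic energy, between the minima at the two ends of the path. The path has a reaction energy of 11.5 kcal/mol at ωB97M-V/def2-TZVP//B3LYP-D3(BJ)/def2-SVP in the gas phase, in electronic energy, between the minima at the two ends of the path.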